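We put the step on the board: `CC(C)/[CH:8]=[S+:3]/[O-:1].C[C:7](CC#N)=[CH2:4]>>CC(C)[C@@H:8]1[S:3][O:1][CH2:4][C@:7]1(C)CC#N`. Two bonds have to be made, C8-C7 and O1-C4. On the sulfur side, C8-S3 drops to a single bond, and on the alkene side, C7-C4 drops to a single bond. From the drawing we also read that the five atoms C8, S3, O1, C4 and C7 close into one ring in the product, with the isopropyl group on C8 and the methyl and cyanomethyl groups on C7. The step drawn here, read from left to right, is a 1,3-dipolar cycloaddition of a sulfine (a thiocarbonyl oxide) to an alkene. This sulfine has two forms, and this step starts from the one with the larger group on carbon across from the oxygen; its barrier and reaction energy count from that form alone. The saddle point between the two ends is exo, with methyl as the reference group, and its reacting atoms form a ring of five atoms.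

So we have one saddle point, and we ask what number belongs to it. How high is it? What happens to that number as we go from one kind of energy to the next? And what do other levels say on the same geometries?

The level is ωB97M-V/def2-TZVP//B3LYP-D3(BJ)/def2-SVP in the gas phase, the energies are given in electronic energy and a barrier is counted from the separated molecules, unless something else is named. We begin with a 23.5 kcal/mol barrier above the separated molecules, in electronic energy at ωB97M-V/def2-TZVP//B3LYP-D3(BJ)/def2-SVP in the gas phase.

Now we walk through the kinds of energy, one at a time, on this saddle point. With the zero-point term in, we write a 25.0 kcal/mol barrier above the separated molecules, in electronic energy with zero-point energy at ωB97M-V/def2-TZVP//B3LYP-D3(BJ)/def2-SVP in the gas phase. On a second line of the board, at B3LYP-D3(BJ)/def2-SVP in the gas phase, electronic energy with zero-point energy in place of electronic energy raises the barrier, counted from the separated molecules, by 1.5 kcal/mol.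

The enthalpy of activation is the heat content of the transition state minus that of the separated reactants, with zero-point and thermal motion included. Here the board gets a 24.4 kcal/mol barrier above the separated molecules, in enthalpy at ωB97M-V/def2-TZVP//B3LYP-D3(BJ)/def2-SVP in the gas phase. Beside it, at B3LYP-D3(BJ)/def2-SVP in the gas phase, enthalpy in place of electronic energy moves the barrier, counted from the separated molecules, by 0.9 kcal/mol: the two values count as about the same.

Free energy comes next, in its harmonic form, and we write a 38.5 kcal/mol barrier above the separated molecules, in free energy (harmonic, 1 atm) at ωB97M-V/def2-TZVP//B3LYP-D3(BJ)/def2-SVP in the gas phase. We note too that at B3LYP-D3(BJ)/def2-SVP in the gas phase, free energy (harmonic, 1 atm) in place of electronic energy raises the barrier, counted from the separated molecules, by 15.0 kcal/mol. Treating the low modes differently, we arrive at a 39.1 kcal/mol barrier above the separated molecules, in free energy (low modes after Grimme, 1 atm) at ωB97M-V/def2-TZVP//B3LYP-D3(BJ)/def2-SVP in the gas phase. The matching line on the board says that at B3LYP-D3(BJ)/def2-SVP in the gas phase, free energy (low modes after Grimme, 1 atm) in place of electronic energy raises the barrier, counted from the separated molecules, by 15.6 kcal/mol. Then the standard state changes, and the harmonic entry becomes a 36.7 kcal/mol barrier above the separated molecules, in free energy (harmonic, 1 M) at ωB97M-V/def2-TZVP//B3LYP-D3(BJ)/def2-SVP in the gas phase. The low-mode entry becomes a 37.2 kcal/mol barrier above the separated molecules, in free energy (low modes after Grimme, 1 M) at ωB97M-V/def2-TZVP//B3LYP-D3(BJ)/def2-SVP in the gas phase.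

Now we hold the geometries and change the method. On the geometries optimised at B3LYP-D3(BJ)/def2-SVP, the saddle point's and those of the minima on both sides, the barrier in electronic energy above the separated molecules in the gas phase comes to 11.9 kcal/mol at B3LYP-D3(BJ)/def2-SVP, 16.9 kcal/mol at M06-2X/6-311+G(d,p), 15.2 kcal/mol at M06-2X/6-31G(d), 20.1 kcal/mol at PBE0-D3(BJ)/def2-TZVP and 23.5 kcal/mol at ωB97M-V/def2-TZVP. We take three of these one by one. With B3LYP-D3(BJ)/def2-SVP as the reference, M06-2X/6-31G(d)//B3LYP-D3(BJ)/def2-SVP gives a barrier, counted from the separated molecules, that is 3.3 kcal/mol higher, in electronic energy in the gas phase. Next, with B3LYP-D3(BJ)/def2-SVP as the reference, M06-2X/6-311+G(d,p)//B3LYP-D3(BJ)/def2-SVP gives a barrier, counted from the separated molecules, that is 5.0 kcal/mol higher, in electronic energy in the gas phase. Then, with B3LYP-D3(BJ)/def2-SVP as the reference, PBE0-D3(BJ)/def2-TZVP//B3LYP-D3(BJ)/def2-SVP gives a barrier, counted from the separated molecules, that is 8.2 kcal/mol higher, in electronic energy in the gas phase.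

Last on the board stand the continuum media, three of them. The barrier, counted from the separated molecules, rises by 2.0 kcal/mol on the way from the gas phase into a conductor-like polarizable continuum model of acetonitrile, at B3LYP-D3(BJ)/def2-SVP, in electronic energy. Next to it, the barrier, counted from the separated molecules, rises by 1.7 kcal/mol on the way from the gas phase into the SMD (solvation model based on density) continuum model of acetonitrile, at B3LYP-D3(BJ)/def2-SVP, in electronic energy. Then, the barrier, counted from the separated molecules, rises by 1.7 kcal/mol on the way from the gas phase into the SMD (solvation model based on density) continuum model of toluene, at B3LYP-D3(BJ)/def2-SVP, in electronic energy.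

Where does the step lead? The path has a reaction energy of -29.8 kcal/mol between the minima at the two ends of the path, in electronic energy at B3LYP-D3(BJ)/def2-SVP in the gas phase. The step has a reaction energy of -26.0 kcal/mol between the minima at the two ends of the path, in electronic energy at ωB97M-V/def2-TZVP//B3LYP-D3(BJ)/def2-SVP in the gas phase.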